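`C[C:2]1=[C:3](C(F)(F)F)[C@H:4]2[O:1][C:10](=O)[C@:5]1(F)[CH:9]=[CH:7]2>>O=[C:10]=[O:1].C[c:2]1[c:5](F)[cH:9][cH:7][cH:4][c:3]1C(F)(F)F`

`C[C:2]1=[C:3](c2ccccc2)[C@@H:4]2[O:1][C:10](=O)[C@@:5]1(F)[CH:9]=[CH:7]2>>O=[C:10]=[O:1].C[c:2]1[c:5](F)[cH:9][cH:7][cH:4][c:3]1-c1ccccc1`

Taken from left to right as drawn, the one reaction is a retro-Diels-Alder loss of carbon dioxide from the bicyclic adduct of a 2-pyrone and an alkyne and so is the other.

Both reactions have the same bicyclic skeleton on the left-hand side and carbon dioxide on the right-hand side. The left-hand side of the trifluoromethyl member, like that of the phenyl member, is one molecule: a six-membered carbon ring of C2, C3, C4, C7, C9 and C5, with double bonds at C2-C3 and C9-C7, bridged between C4 and C5 by the two-atom unit O1-C10. C10 also bears a carbonyl oxygen, C5 a fluorine and C2 a methyl group. The right-hand side of each is two molecules: carbon dioxide, made of C10, O1 and the carbonyl oxygen, and a benzene ring made of the six ring carbons. Two bonds break, C5-C10 and C4-O1. O1-C10 rises to a double bond. C5-C9, C5-C2, C7-C4 and C4-C3, single on the left-hand side, gain double-bond character in the benzene ring, and C9-C7 and C2-C3, double on the left-hand side, become ring bonds of that benzene. One group differs: the trifluoromethyl member has a trifluoromethyl group on C3, and the phenyl member has a phenyl group on that atom. C3 is directly bonded to C4, an end of the broken C4-O1, and lies two bonds from C5, an end of the broken C5-C10, by way of C2. On the right-hand side the group stands on the benzene ring at C3, between C2 and C4.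

One definition serves both members: right-hand side less left-hand side, taken between the separate, relaxed molecules of the two sides; the level B3LYP-D3(BJ)/def2-SVP and the gas phase are common to the four reaction energies; reaction energies are ranked with their signs, the more negative being the lower, and not ranked at 1.0 kcal/mol or less apart; neither kind of energy has structures of its own: structures and harmonic frequencies are those of B3LYP-D3(BJ)/def2-SVP; in the zero-point-corrected energy each molecule's electronic energy is raised by the zero-point energy of its harmonic vibrations.

In electronic energy, -49.7 kcal/mol is computed as the reaction energy of the trifluoromethyl member, -46.9 kcal/mol as that of the phenyl member; the two differ by 2.8 kcal/mol, with the trifluoromethyl member the lower.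

In the zero-point-corrected energy the trifluoromethyl member shows a reaction energy of -51.5 kcal/mol, the phenyl member one of -48.8 kcal/mol; the trifluoromethyl member's reaction energy is the lower of the two, by 2.7 kcal/mol.

On paper, the phenyl member's reaction forwards and the trifluoromethyl member's backwards add up to an exchange, whose energy is the phenyl member's reaction energy less the trifluoromethyl member's.

As the kind of energy changes, the trifluoromethyl member's reaction energy shifts by -1.8 kcal/mol, the phenyl member's by -1.9 kcal/mol; the difference between the two changes by 0.1 kcal/mol, from +2.8 kcal/mol to +2.7 kcal/mol.

For this class the count runs over 326 pairs, which draw on 245 reactions: this change of the kind of energy shifts a reaction energy by 1.8 kcal/mol and the difference within a pair by 0.1 kcal/mol, median sizes; in eight pairs out of ten the difference changes by at most 0.2 kcal/mol; 247 pairs can be ranked in electronic energy, and in the zero-point-corrected energy the ranking is unchanged in 240, reversed in none and lost, as too close, in 7; this pair was itself counted.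

Looking ahead to the next pair of this class, carry the difference in electronic energy over unchanged; eight times out of ten the difference in the zero-point-corrected energy lies within 0.2 kcal/mol of that; the lower member stays the lower in 240 of 247 pairs that can be ranked; single reaction energies are shifted at least twice as much, 1.8 kcal/mol against 0.1 kcal/mol in the median; the accuracy of the harmonic treatment is not what these counts test.

For this pair the rule is off by 0.1 kcal/mol, a miss within the 0.2 kcal/mol that covers eight pairs in ten; in electronic energy as in the zero-point-corrected energy, the lower reaction energy belongs to the trifluoromethyl member.

How often such an estimate holds was counted on some computed cases of the class; for further cases it may hold less often.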